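In `COc1ccccc1C[CH:6]=[O+:5][BH3-:7]>>COc1ccccc1C[CH2:6][O:5][BH2:7]`, one bond has to be made, H7-C6, and one has to be broken, B7-H7. As drawn, from left to right, this step is a hydride shift from boron to carbon in the Lewis adduct of a borane and a carbonyl compound. The reactant `[BH3-:7][O+:5]=[CH:6]Cc1ccccc1OC` is a single molecule, neutral overall. Its carbonyl part is an aldehyde: C6 bears one hydrogen atom, a double bond to O5 and a methylene carbon. A benzene ring of six carbon atoms carries the side chain, and the ring carbon beside the point of attachment bears a methoxy group. The methylene carbon joins that ring to C6. Boron is attached through oxygen: O5 carries B7, and B7 carries three hydrogen atoms, of which H7 is one. As drawn, O5 bears a formal positive charge and B7 a formal negative charge. B7 and C6 are both bonded to O5, and the two have no bond to each other. H7 is the atom that changes partner, from B7 to C6. In the same step, C6-O5 drops to a single bond. B7-O5 is drawn as a single bond on both sides of the arrow. The benzene ring and the methoxy group stay as drawn, and so does the methylene carbon. New in the product `[BH2:7][O:5][CH2:6]Cc1ccccc1OC` is the H7-C6 bond: C6 now bears two hydrogen atoms, O5 bears two single bonds and no formal charge, and B7 is neutral, with two hydrogen atoms and O5 as its three neighbours. On geometries from B3LYP-D3(BJ)/def2-SVP throughout: electronic energies in the gas phase, with barriers from the reactant at its lowest located minimum. This step's barrier is 16.0 kcal/mol at B3LYP-D3(BJ)/def2-SVP and 15.1 kcal/mol at B3LYP-D3(BJ)/def2-TZVP: it moves by -0.9 kcal/mol. Eight of ten of the 151 steps of its class computed alike show a move between -1.3 kcal/mol and -0.3 kcal/mol, with a median of -0.8 kcal/mol: this step lies inside that span. The barrier at B3LYP-D3(BJ)/def2-SVP with the class's median added came within 0.5 kcal/mol of the barrier at B3LYP-D3(BJ)/def2-TZVP in eight of ten or more of these steps: allow for as much on a next step of the class. For this step the sum is 15.2 kcal/mol and the barrier at B3LYP-D3(BJ)/def2-TZVP 15.1 kcal/mol: 0.1 kcal/mol apart, within the allowance; without the median added the miss is 0.9 kcal/mol; this step is one of the 151 steps counted.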